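Two molecules, two ways to close the ring. The azide `N#Cc1ccc([N:1]=[N+:3]=[N-:5])cc1` meets the alkene `CO/[CH:6]=[CH:7]/C`, and the same starting pair serves both paths. Read the labels off the drawings. N1 carries the cyanophenyl ring, N3 is the middle nitrogen and N5 is the terminal nitrogen of the azide. In the alkene, C6 holds the methoxy group and C7 holds the methyl group.

Either way, the two ends of the azide bond to the two carbons of the alkene, and a five-membered ring closes, made of three nitrogens and two carbons. What differs is which end meets which carbon. On one path, `N#Cc1ccc([N:1]=[N+:3]=[N-:5])cc1.CO/[CH:6]=[CH:7]/C>>CO[C@H:6]1[N:1](c2ccc(C#N)cc2)[N:3]=[N:5][C@@H:7]1C`, N1-C6 forms and N5-C7 forms, and the methoxy-bearing carbon lands on the substituted nitrogen. On the other, `N#Cc1ccc([N:1]=[N+:3]=[N-:5])cc1.CO/[CH:6]=[CH:7]/C>>CO[C@H:6]1[N:5]=[N:3][N:1](c2ccc(C#N)cc2)[C@@H:7]1C`, N1-C7 forms and N5-C6 forms, and the methoxy-bearing carbon lands on the terminal nitrogen. Call them the substituted-nitrogen path and the terminal-nitrogen path.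

The rest of the bookkeeping is shared. In both products C6-C7 drops to a single bond and N1-N3 drops to a single bond, and the drawn double bond stands between N3 and N5. The two rings hold the same atoms and the same groups, arranged differently: the methoxy-bearing carbon is bonded to the aryl nitrogen in one ring, the methyl-bearing carbon in the other. On both paths the reacting atoms form a ring of five atoms at the transition state.

That leaves questions. How far have the new bonds come at each transition state, and how evenly? How high is each barrier? And how do the charges on the reacting atoms compare between the two structures?

To judge how far a bond has come I need a yardstick, and here the charges are IAO charges and the bond orders are of Wiberg's kind, in the IAO basis, at B3LYP-D3(BJ)/def2-SVP.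

Start with the substituted-nitrogen path. On average the two forming bonds stand at 33% of their change in bond order at the transition state of the methoxy-bearing carbon at substituted nitrogen path. Which of the two has come further on this path? At the transition state of the methoxy-bearing carbon at substituted nitrogen path, N5-C7 is further along than N1-C6. Now turn to the terminal-nitrogen path and its overall progress. On average the two forming bonds stand at 34% of their change in bond order at the transition state of the methoxy-bearing carbon at terminal nitrogen path. For both structures the calculation adds that the transition state is early in both paths.

Next comes the climb to those structures. For all the energies from here on, unless the sentence names something else, read every energy as electronic energy at ωB97M-V/def2-TZVP on geometries from B3LYP-D3(BJ)/def2-SVP in the gas phase and every barrier as measured from the separated molecules. Putting the two barriers next to each other, from the methoxy-bearing carbon at substituted nitrogen path to the methoxy-bearing carbon at terminal nitrogen path the barrier in electronic energy above the separated molecules at ωB97M-V/def2-TZVP//B3LYP-D3(BJ)/def2-SVP in the gas phase goes up by 4.0 kcal/mol, from 17.8 kcal/mol to 21.8 kcal/mol. The methoxy-bearing carbon at substituted nitrogen path is favoured over the methoxy-bearing carbon at terminal nitrogen path, of the paths computed. The geometries come with barriers of their own, and the barrier in electronic energy above the separated molecules at B3LYP-D3(BJ)/def2-SVP in the gas phase on the methoxy-bearing carbon at terminal nitrogen path, 14.8 kcal/mol, is higher than that on the methoxy-bearing carbon at substituted nitrogen path, 10.8 kcal/mol. And the finished rings? The reaction energy in electronic energy between the separate, relaxed molecules of the two sides at ωB97M-V/def2-TZVP//B3LYP-D3(BJ)/def2-SVP in the gas phase on the methoxy-bearing carbon at substituted nitrogen path, -34.9 kcal/mol, is lower than that on the methoxy-bearing carbon at terminal nitrogen path, -32.1 kcal/mol.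

Back to the two transition states. How evenly do the new bonds form? The synchronicity at the transition state of the methoxy-bearing carbon at terminal nitrogen path, 0.94, is larger than that at the transition state of the methoxy-bearing carbon at substituted nitrogen path, 0.70.

What about the charges? Look at the alkene carbons and the terminal nitrogen. The calculation has 0.13 e on C6 at the transition state of the methoxy-bearing carbon at substituted nitrogen path, with -0.17 e on C7 and -0.16 e on N5. For comparison there is 0.06 e on C6 at the transition state of the methoxy-bearing carbon at terminal nitrogen path, with -0.10 e on C7 and -0.18 e on N5. That leaves N1, the nitrogen with the aryl ring. The charge on N1 at the transition state of the methoxy-bearing carbon at substituted nitrogen path, -0.23 e, is more negative than that at the transition state of the methoxy-bearing carbon at terminal nitrogen path, -0.18 e. Does the charge on N1 at the transition state go along with the barrier here?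

In this pair the lower barrier in electronic energy above the separated molecules at ωB97M-V/def2-TZVP//B3LYP-D3(BJ)/def2-SVP in the gas phase goes with the more negative charge on N1 at the transition state.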